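Exam question: which bonds form in the step `N#CC[C:9]#[N+:5][S-:4].C[C:2](C)=[N:3]CC#N>>C[C:2]1(C)[C:9](CC#N)=[N:5][S:4][N:3]1CC#N`, what does its transition state look like, and how high is the barrier?

C9 carries a methylene group with a cyano group on it and is triple-bonded to N5, which bears the positive formal charge. S4, bonded to N5, bears the negative formal charge. C2 carries two methyl groups and is double-bonded to N3, and N3 carries a methylene group with a cyano group on it. Partner A is `N#CC[C:9]#[N+:5][S-:4]`, which bears S4, N5 and C9, and partner B is `C[C:2](C)=[N:3]CC#N`, which bears C2 and N3. As drawn, from left to right, this step is a 1,3-dipolar cycloaddition of a nitrile sulfide to an imine. This way round is computed here as a rival to the other one; whether partners of these two kinds take it in an experiment is not said here.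

Two bonds form, C9-C2 and S4-N3, and the product is a five-membered ring. C2-N3 drops to a single bond. C9-N5 is drawn triple on the left and double on the right.

The bond orders are of Wiberg's kind, in the IAO basis and the charges are IAO charges, at B3LYP-D3(BJ)/def2-SVP. How long are the two new bonds at the transition state, how far has each come, and do the bonds change in one stage or in several? The optimised saddle point has lengths of 2.15 Å for C9-C2 and 2.53 Å for S4-N3 at the transition state. The product has a C9-C2 distance of 1.55 Å at the product end of the path and an S4-N3 distance of 1.76 Å. Back at the saddle point, the calculation finds a C9-C2 bond order of 0.35 at the transition state and an S4-N3 bond order of 0.29. The two bonds that were multiple in the partners show a C9-N5 bond order of 2.06 and a C2-N3 bond order of 1.52. In terms of progress, C9-C2 stands at 37% of its change in bond order, and S4-N3 stands at 31% of its change in bond order. The transition state is early, and along the path the bonds change in one stage.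

Which partner gives electrons? Partner A has given up 0.07 e of charge at the transition state, and partner B has taken up 0.07 e of charge at the transition state.

What does it cost to bend each partner into shape? The level is ωB97M-V/def2-TZVP//B3LYP-D3(BJ)/def2-SVP in the gas phase and the energies are given in electronic energy with zero-point energy, unless something else is named; a barrier is counted from the complex of the two partners. The bending of the first molecule takes 20.9 kcal/mol of electronic energy to distort partner A into its transition-state shape at B3LYP-D3(BJ)/def2-SVP in the gas phase. The second molecule needs 11.0 kcal/mol of electronic energy to distort partner B into its transition-state shape at B3LYP-D3(BJ)/def2-SVP in the gas phase. Between the bent partners the calculation finds an electronic interaction energy of -25.0 kcal/mol between the two distorted partners at the transition state at B3LYP-D3(BJ)/def2-SVP in the gas phase.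

How high is the barrier? The computed step has a barrier of 24.7 kcal/mol in electronic energy with zero-point energy above the complex of the two partners at ωB97M-V/def2-TZVP//B3LYP-D3(BJ)/def2-SVP in the gas phase. Where does the step end? The ring closes with a reaction energy of -28.6 kcal/mol in electronic energy with zero-point energy between the minima at the two ends of the path at ωB97M-V/def2-TZVP//B3LYP-D3(BJ)/def2-SVP in the gas phase.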